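`C[C:8]#[N+:1][CH2-:4].C[C:3]([N+](=O)[O-])=[CH2:2]`

Two carbon-carbon bonds have to be made here: C8-C3 forms and C4-C2 forms. Nothing has to be broken outright. The whole change, with the labels on the reacting atoms, is `C[C:8]#[N+:1][CH2-:4].C[C:3]([N+](=O)[O-])=[CH2:2]>>C[C:8]1=[N:1][CH2:4][CH2:2][C@@:3]1(C)[N+](=O)[O-]`.

Look at the two partners as drawn. The one is `C[C:8]#[N+:1][CH2-:4]`: a chain of three atoms, C4, N1 and C8, with a formal negative charge on the methylene carbon C4, a formal positive charge on N1, and a methyl group on C8. The other is `C[C:3]([N+](=O)[O-])=[CH2:2]`: an alkene whose inner carbon C3 carries both a methyl group and the nitro group, while C2 is a plain methylene end. In the product `C[C:8]1=[N:1][CH2:4][CH2:2][C@@:3]1(C)[N+](=O)[O-]` the methylene C4 is joined to the methylene C2, and the methyl-bearing C8 is joined to C3. So a five-membered ring closes, made up of C8, N1, C4, C2 and C3. The alkene bond C3-C2 drops to a single bond in the drawing, and the triple bond between C8 and N1 is drawn as a double bond in the ring. The carbon C3 ends up with four different neighbours: the nitro group, a methyl group and two ring carbons.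

That leaves the questions a drawing cannot settle. Do the bond changes come in one go, or is there a stop on the way? Where on the path does the transition state lie? How high is the climb to it? And how do the two new bonds look at the points along the way?

To follow the bonds, a word on the yardsticks: the charges are IAO charges and the bond orders are of Wiberg's kind, in the IAO basis. For the energies, the level is B3LYP-D3(BJ)/def2-SVP in the gas phase and the energies are given in electronic energy, unless something else is named; a barrier is counted from the complex of the two partners.

Start at the reactant end of the path and look at the two gaps that have to close, the one from C8 to C3 and the one from C4 to C2. 1% into the stretch of the path in which the bonds change, the electronic energy at B3LYP-D3(BJ)/def2-SVP in the gas phase stands at 1.2 kcal/mol above the complex of the two partners; C8-C3 is 2.75 Å long (bond order 0.05), C4-C2 is 2.95 Å long (0.08).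

As for the shape of the path, along the path the bonds change in one stage. On the position of the top, the transition state comes at 32% of the stretch of the path in which the bonds change, and judged by how far the bond changes have come, the transition state is early.

How high is that top? The path's own answer is a barrier of 2.6 kcal/mol in electronic energy above the complex of the two partners at B3LYP-D3(BJ)/def2-SVP in the gas phase. A second energy evaluation on the same geometries yields a barrier of 4.4 kcal/mol in electronic energy above the complex of the two partners at ωB97M-V/def2-TZVP//B3LYP-D3(BJ)/def2-SVP in the gas phase.

Beyond the top, each new bond has its own midpoint. By the computed bond orders, C4-C2 is half changed at 50% of the stretch of the path in which the bonds change, and C8-C3 is half changed at 67% of that stretch.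

What remains is the product side of the path. The things to look at there are again the same two distances, their bond orders, and where the energy now stands against the complex. 77% into the stretch of the path in which the bonds change, the electronic energy at B3LYP-D3(BJ)/def2-SVP in the gas phase stands at 28.9 kcal/mol below the complex of the two partners; C8-C3 is 2.09 Å long (bond order 0.59), C4-C2 is 1.73 Å long (0.89).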